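In the reaction `C[C@@H:3]([CH:1]=O)[C@@H:2](N)[CH3:4]>>C/[CH:3]=[CH:2]/N.O=[CH:1][CH3:4]`, an aldehyde carbon, C1, sits on C3 and an amino group sits on the neighbouring C2. A carbon-carbon bond forms, two carbon-carbon bonds break and a carbon-carbon single bond becomes a double bond: this step and the other members of its class, steps that start from one molecule, taken from two public data sets and computed anew, share this pattern of bonds. The class takes in which changing bonds share an atom and leaves out all else in a structure; in size the members go up to 10 non-hydrogen atoms. The reactant, `[CH3:4][C@H:2](N)[C@@H:3](C)[CH:1]=O`, is a single open-chain amino aldehyde whose four-carbon backbone runs C1, C3, C2, C4. C1 bears the carbonyl oxygen and one hydrogen. C3 carries a methyl group and one hydrogen besides its bonds to C1 and C2, and C2 carries one hydrogen besides the amino group and its bonds to C3 and C4. C4 is a methyl carbon at the end of the backbone. C2 and C3 are both stereocentres, each with its configuration drawn. The two ends of the backbone, C1 and C4, share no bond in the reactant and are linked only through C3 and C2. Four bonds among these carbons change: C4-C1 forms, C2-C4 breaks, C3-C1 breaks, and C2-C3 rises to a double bond. At the saddle point the four reacting atoms form a ring of four atoms. Two molecules result. The enamine `C/[CH:3]=[CH:2]/N` has the new double bond, with C3 now bearing the methyl group and C2 the amino group, drawn trans across it. Acetaldehyde, `[CH3:4][CH:1]=O`, has the new bond between the aldehyde carbon C1 and the methyl carbon C4. The two barriers are taken from the minimum at the reactant end of the path; one level serves throughout, B3LYP-D3(BJ)/def2-SVP, for geometries and harmonic frequencies too; free energies are for an ideal gas at 1 atm, 298.15 K; in this class one molecule passes through the saddle point. Zero-point energy, thermal enthalpy and entropy all change on the way up; the first two changes, and minus the temperature times the third, make the electronic barrier a free energy of activation. In electronic energy the barrier is 70.3 kcal/mol, in free energy 68.3 kcal/mol: this step's correction comes to -2.0 kcal/mol. The class is counted over 406 steps: their median correction is -2.1 kcal/mol, and four in five of them fall between -3.5 kcal/mol and -1.0 kcal/mol; the step told here lies inside that range. A margin of 1.4 kcal/mol around the electronic barrier less 2.1 kcal/mol took in at least four in five of these steps: keep it for a further step. Applied here the rule yields 68.2 kcal/mol, the calculation 68.3 kcal/mol; that leaves 0.1 kcal/mol, which is inside the margin.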